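The bonds to be made and broken stand in `[H]/[N:5]=[N:9]/[C:3](=C)[CH2:1]C>>[H]/[N:5]=[N+:9](/[C-:3]=C)[CH2:1]C`. C1-N9 forms. C1-C3 breaks. The class of this step gathers steps that start from one molecule, drawn from two public data sets and recomputed alike, in each of which, as here, a carbon-nitrogen bond forms and a carbon-carbon bond breaks. The class takes in which changing bonds share an atom and leaves out all else in a structure; in size the members go up to 10 non-hydrogen atoms. The reactant is a neutral open chain with a skeleton of four carbons and two nitrogens. N5 carries a hydrogen and is doubly bonded to N9, and N9 is singly bonded to C3. C3 is an alkene carbon: a double bond joins it to a terminal methylene group, and its third bond goes to C1. C1 is the methylene carbon of an ethyl group, bearing two hydrogens and a methyl group. The step as drawn is a shift of this ethyl group from C3 to the neighbouring N9. At the saddle point, C1, C3 and N9 form a three-membered ring, and N5 lies outside it. What is new in the product is the ethyl group on N9, which now has three neighbours and a formal positive charge. C3 now has two neighbours, N9 and the terminal methylene carbon, and bears a formal negative charge on the atom next to N9. Barriers from the minimum at the reactant end of the path, in electronic energy, in the gas phase, on geometries optimised at B3LYP-D3(BJ)/def2-SVP. This step's barrier is 83.0 kcal/mol at B3LYP-D3(BJ)/def2-SVP and 90.2 kcal/mol at ωB97M-V/def2-TZVP: it moves by +7.2 kcal/mol. Eight of ten of the 297 steps of its class computed alike show a move between -5.2 kcal/mol and +5.7 kcal/mol, with a median of -1.9 kcal/mol: this step lies over the upper end of that span. A median move of -1.9 kcal/mol is less than the scatter around it: the allowance counts for more than the median; for a next step computed alike expect the barrier at ωB97M-V/def2-TZVP within 7.6 kcal/mol of its barrier at B3LYP-D3(BJ)/def2-SVP plus the class's median: in the class itself that held for eight of ten or more of the steps. With nothing added this step's barrier at B3LYP-D3(BJ)/def2-SVP lies 7.2 kcal/mol from the one at ωB97M-V/def2-TZVP; the class's median brings it to 81.1 kcal/mol, which is 9.1 kcal/mol off: outside the allowance; for this one step adding the median widens the miss. This step is one of the 297 steps counted.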